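What could a forecaster see here, and what could it not? It had the structures, the bonds that change, the level and the medium. It had no energy, no length and no charge from the calculation, and those are the things a careful reader has to ask for. So start with what is drawn: `CC[C:2]([C:5](C)=[CH2:1])=[CH2:3].FC(F)[CH:8]=[O:7]>>CC[C:2]1=[C:5](C)[CH2:1][C@H:8](C(F)F)[O:7][CH2:3]1`.

As drawn, from left to right, this step is a hetero-Diels-Alder reaction of a diene with a heterodienophile. Partner A is `[CH2:1]=[C:5](C)[C:2](=[CH2:3])CC`, which bears C1, C2, C3 and C5, and partner B is `[O:7]=[CH:8]C(F)F`, which bears O7 and C8.

Read the drawing atom by atom. C2 carries the ethyl group, and C5 carries the methyl group. C1 and C3 are the two methylene ends of the diene, C8 carries the difluoromethyl group, and O7 is the aldehyde oxygen. Two bonds form, C1-C8 and C3-O7, and a ring of six atoms closes with O7 in it. C5-C2 rises to a double bond. C1-C5 drops to a single bond, C2-C3 drops to a single bond, and C8-O7 drops to a single bond.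

From here on the reasoning is the forecaster's. The forecaster argued that a polarized aldehyde and an alkyl-bearing diene should cost less than an all-carbon case. It thought that the uncatalysed step should still demand real energy in the gas phase. The forecaster guessed one figure for the barrier from these two considerations. The forecaster reasoned that the difluoromethyl group should pull density away from C8 and make it the electrophilic end. It reasoned that the alkyl groups should enrich the diene, so C1 would attack C8 first. The forecaster judged that C3-O7 would form largely after the saddle point. The forecaster guessed a length for each forming bond, with C3-O7 the longer one. The forecaster concluded that one advanced bond and one lagging bond would average out to a central transition state.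

What has to be settled, then? Any height needs its terms fixed first: unless something else is named, an energy here is an electronic energy at ωB97X-D/def2-TZVP on geometries from B3LYP-D3(BJ)/def2-SVP in the gas phase and a barrier is counted from the separated molecules. Is there an intermediate to reckon with along the way? Along the path the bonds change in one stage.

How high is the climb, and how much does the answer hang on the method? Keeping the structures of the saddle point and of the minima on both sides as B3LYP-D3(BJ)/def2-SVP gave them, the barrier in electronic energy above the separated molecules in the gas phase is 11.2 kcal/mol at B3LYP-D3(BJ)/def2-SVP, 10.5 kcal/mol at B3LYP-D3(BJ)/6-31G(d), 18.8 kcal/mol at ωB97M-V/def2-TZVP, 17.8 kcal/mol at ωB97X-D/6-311+G(d,p) and 20.0 kcal/mol at ωB97X-D/def2-TZVP. The blind forecast of 19.0 kcal/mol for the barrier in electronic energy above the separated molecules at ωB97X-D/def2-TZVP//B3LYP-D3(BJ)/def2-SVP in the gas phase proved 1.0 kcal/mol too low, which counts as a hit.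

What waits at the far end of the path? Between the two sides lies a -34.4 kcal/mol reaction energy at ωB97X-D/def2-TZVP//B3LYP-D3(BJ)/def2-SVP in the gas phase, in electronic energy, between the separate, relaxed molecules of the two sides.

A height alone leaves open what it is made of, so the next question is what each molecule pays to reach the saddle point. The electronic distortion energy of partner B at B3LYP-D3(BJ)/def2-SVP in the gas phase, 15.1 kcal/mol, is smaller than that of partner A, 23.4 kcal/mol. Set against these costs stands an electronic interaction energy of -27.3 kcal/mol between the two distorted partners at the transition state at B3LYP-D3(BJ)/def2-SVP in the gas phase.

Which pair of frontier orbitals faces the smaller gap? The levels have to come first. Partner A has the HOMO of partner A at -6.4 eV at B3LYP-D3(BJ)/def2-SVP and the LUMO of partner A at -0.4 eV at B3LYP-D3(BJ)/def2-SVP. Partner B has the HOMO of partner B at -7.8 eV at B3LYP-D3(BJ)/def2-SVP and the LUMO of partner B at -1.9 eV at B3LYP-D3(BJ)/def2-SVP. The gap from the HOMO of partner B to the LUMO of partner A at B3LYP-D3(BJ)/def2-SVP, 7.5 eV, is larger than the gap from the HOMO of partner A to the LUMO of partner B at B3LYP-D3(BJ)/def2-SVP, 4.5 eV.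

Now the geometry, one forming bond at a time. The optimised saddle point has a C1-C8 distance of 2.04 Å at the transition state. The forecast of 2.05 Å for C1-C8 proved 0.01 Å too long, which counts as a hit.

And the bond to oxygen? The same structure has a C3-O7 distance of 2.12 Å. The forecast of 2.50 Å for C3-O7 proved 0.38 Å too long.

A distance needs a yardstick, and the path supplies one: a C1-C8 distance of 1.54 Å at the product end of the path and a C3-O7 distance of 1.42 Å.

Has charge moved between the molecules, and how far has each bond come? Both questions need defined quantities, and charges are IAO charges and bond orders are Wiberg bond orders in the IAO basis, at B3LYP-D3(BJ)/def2-SVP. Partner A has given up 0.28 e of charge at the transition state, and partner B has taken up 0.28 e of charge at the transition state.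

Where does that charge show up on the atoms of the oxygen bond? C3 has -0.29 e on C3 at the reactant end of the path and then -0.14 e on C3 at the transition state. O7 has -0.34 e on O7 at the reactant end of the path and then -0.46 e on O7 at the transition state.

What of the bonds already present in the drawing? The saddle point shows a bond order of 1.32 for C5-C2, a bond order of 1.40 for C1-C5 and a bond order of 1.51 for C2-C3. Partner B contributes a bond order of 1.47 for C8-O7.

That leaves the two new bonds, which come with a bond order of 0.47 for C1-C8 and a bond order of 0.30 for C3-O7. C1-C8 has covered 46% of the way to its product bond order, and C3-O7 has covered 31% of the way to its product bond order. The two forming bonds have made 39% of their change in bond order on average. The calculation assigns the pair a synchronicity of 0.80 at the transition state.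

Where on the path, then, does the saddle point stand? The blind forecast that the transition state would be central does not hold: the saddle point is early.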